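Can you walk me through this reaction, `CC(C)/[CH:1]=[CH:6]/[CH2:8][SiH:2](C)C>>CC(C)[C@@H:1]([CH:6]=[CH2:8])[SiH:2](C)C`, from one end of its path to the other?

Gladly, and we will take it slowly. Start at the reactant end of the path, with `CC(C)/[CH:1]=[CH:6]/[CH2:8][SiH:2](C)C`, where every bond stands as drawn on the left. Read along the chain. The silicon atom Si2 carries a hydrogen and two methyl groups, and its fourth bond goes to the methylene carbon C8. C8 is joined to C6, and C6 is joined by a double bond to C1. C1 carries an isopropyl group and one hydrogen.

Now read the right-hand side, `CC(C)[C@@H:1]([CH:6]=[CH2:8])[SiH:2](C)C`. Si2 keeps its hydrogen and its two methyl groups, but its carbon partner is now C1. C1 carries Si2, the isopropyl group, a hydrogen and C6, four different groups in all. C6 and C8 make up a vinyl group at the end of the chain.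

As drawn, from left to right, this step is a 1,3-silyl shift of an allylsilane.

Now list what has to change between the two drawings. Si2-C8 breaks and Si2-C1 forms. The double bond moves as well: C6-C1 drops to a single bond, and C8-C6 rises to a double bond. The drawings give us the two ends. For the way between them we turn to the calculation.

Throughout, the level is B3LYP-D3(BJ)/def2-SVP in the gas phase and the energies are given in electronic energy, unless something else is named; a barrier is counted from the minimum at the reactant end of the path. Bond orders are Wiberg bond orders in the IAO basis.

Look at Si2-C1 and Si2-C8 at our opening point on the path. 2% into the stretch of the path in which the bonds change, the electronic energy at B3LYP-D3(BJ)/def2-SVP in the gas phase stands at 27.5 kcal/mol above the minimum at the reactant end of the path; Si2-C1 is 2.82 Å long (bond order 0.03), Si2-C8 is 1.94 Å long (0.78).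

Where does the transition state lie? The transition state lies at 51% of the stretch of the path in which the bonds change.

How far have the two silicon-carbon bonds changed there, counted in bond order? The two forming and breaking bonds have made 52% of their change in bond order at the transition state, on average: by that measure (under 40% early, over 60% late) it is central; where it lies on the way, in per cent of the stretch, is another measure.

How high is that transition state? The calculation finds a barrier in electronic energy above the minimum at the reactant end of the path at B3LYP-D3(BJ)/def2-SVP in the gas phase that comes to 51.0 kcal/mol. Beside it stands a barrier in electronic energy above the minimum at the reactant end of the path at ωB97M-V/def2-TZVP//B3LYP-D3(BJ)/def2-SVP in the gas phase that comes to 48.6 kcal/mol.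

The path has a single stage.

To see the other side of the transition state, return to Si2-C1 and Si2-C8. 74% into the stretch of the path in which the bonds change, the electronic energy at B3LYP-D3(BJ)/def2-SVP in the gas phase stands at 42.0 kcal/mol above the minimum at the reactant end of the path; Si2-C1 is 2.12 Å long (bond order 0.58), Si2-C8 is 2.59 Å long (0.08).

At 74% of that stretch the path is not yet at its end: the energy there lies 38.5 kcal/mol above the minimum at the product end of the path. The calculation gives the step a reaction energy of 3.5 kcal/mol in electronic energy between the minima at the two ends of the path at B3LYP-D3(BJ)/def2-SVP in the gas phase.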